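Start with the drawing: `Clc1ccccc1[N:9]=[N+:6]=[N-:8].C[Se][CH:2]=[CH2:4]>>C[Se][C@@H:2]1[N:8]=[N:6][N:9](c2ccccc2Cl)[CH2:4]1`. On the azide, N9 carries the aryl ring, and the chlorine sits on the ring carbon right next to the one bonded to N9. N6 is the central nitrogen with the formal plus charge, and N8 is the terminal one with the formal minus charge. On the alkene, C2 bears the selenium with its methyl group, and C4 is the plain methylene end. Reading across the arrow, two bonds form: N9-C4 and N8-C2. The nitrogen with the aryl ring ends up on the methylene end, and the terminal nitrogen on the carbon with the selenium. C4-C2 drops to a single bond, and N9-N6 drops to a single bond.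

As drawn, from left to right, this step is a 1,3-dipolar cycloaddition of an azide to an alkene. At the saddle point the reacting atoms form a ring of five atoms. The saddle point and the minima on both sides were optimised at B3LYP-D3(BJ)/def2-SVP in gas phase; every other level below is a single point on those structures.

Open for me: how high is the barrier, what is the reaction energy, and how far do these numbers differ from level to level? Here the level is B3LYP-D3(BJ)/def2-SVP in the gas phase, energies are told in electronic energy and a barrier is measured from the separated molecules, save where something else is named. The calculation finds a 14.1 kcal/mol barrier in electronic energy above the separated molecules at B3LYP-D3(BJ)/def2-SVP in the gas phase. For the step as a whole, it gives a reaction energy that comes to -27.0 kcal/mol in electronic energy between the separate, relaxed molecules of the two sides at B3LYP-D3(BJ)/def2-SVP in the gas phase.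

Now the single points at M06-2X/6-31G(d). What do they give for the same two quantities? The saddle point comes out with a 16.8 kcal/mol barrier in electronic energy above the separated molecules at M06-2X/6-31G(d)//B3LYP-D3(BJ)/def2-SVP in the gas phase. The step itself has a reaction energy that comes to -34.6 kcal/mol in electronic energy between the separate, relaxed molecules of the two sides at M06-2X/6-31G(d)//B3LYP-D3(BJ)/def2-SVP in the gas phase. In electronic energy in the gas phase, the change from B3LYP-D3(BJ)/def2-SVP to M06-2X/6-31G(d)//B3LYP-D3(BJ)/def2-SVP raises the barrier, counted from the separated molecules, by 2.7 kcal/mol.

Then the single points at ωB97M-V/def2-TZVP, with the same two questions. Here the saddle point carries an 18.9 kcal/mol barrier in electronic energy above the separated molecules at ωB97M-V/def2-TZVP//B3LYP-D3(BJ)/def2-SVP in the gas phase. For the step, there is a reaction energy that comes to -30.7 kcal/mol in electronic energy between the separate, relaxed molecules of the two sides at ωB97M-V/def2-TZVP//B3LYP-D3(BJ)/def2-SVP in the gas phase. In electronic energy in the gas phase, the change from B3LYP-D3(BJ)/def2-SVP to ωB97M-V/def2-TZVP//B3LYP-D3(BJ)/def2-SVP raises the barrier, counted from the separated molecules, by 4.8 kcal/mol.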